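Bonds to make and break in `CC(C)[N:8]=[N+:1]=[N-:4].FC(F)(F)[C:7]#[N:9]>>CC(C)[n:8]1[n:1][n:4][n:9][c:7]1C(F)(F)F`: N8-C7 and N4-N9 have to form, and the drawing shows no bond cut outright. The step drawn here, read from left to right, is a 1,3-dipolar cycloaddition of an organic azide to a cyano group. The azide is isopropyl azide, `CC(C)[N:8]=[N+:1]=[N-:4]`: a chain of three nitrogens, N8, N1 and N4, with the isopropyl group on N8, a formal plus charge on the central N1 and a formal minus charge on the terminal N4. The other molecule is trifluoroacetonitrile, `[N:9]#[C:7]C(F)(F)F`, where C7 carries the trifluoromethyl group and is triple-bonded to N9. N8-C7 joins the substituted end of the azide chain to the nitrile carbon. N4-N9 joins the terminal azide nitrogen to the nitrile nitrogen. C7-N9 starts out as a triple bond and N1-N4 as a double bond, and each ends up as a ring bond. The product, `CC(C)[n:8]1[n:1][n:4][n:9][c:7]1C(F)(F)F`, is a tetrazole: a new five-membered ring of four nitrogens and one carbon, with N8 bearing the isopropyl group, C7 bearing the trifluoromethyl group, and the formal charges of the azide gone. In this class two molecules meet at the saddle point; level, geometries and harmonic frequencies: B3LYP-D3(BJ)/def2-SVP, gas phase; both barriers count from the separated molecules. To the electronic barrier is added the change in zero-point energy, the energy that a molecule's vibrations keep even at absolute zero. In electronic energy the barrier is 11.3 kcal/mol, with zero-point energy 12.3 kcal/mol: this step's correction comes to +1.0 kcal/mol. Four in five corrections among 31 counted steps of this class fall between +0.7 kcal/mol and +1.1 kcal/mol; the median is +0.9 kcal/mol; the step told here lies inside that range. An estimate for a further step of the class: its electronic barrier and 0.9 kcal/mol on top, give or take 0.2 kcal/mol; at least four counted steps in five bear that out. For this step the sum is 12.2 kcal/mol, the computed barrier 12.3 kcal/mol: a gap of 0.1 kcal/mol, inside the margin.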